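What is the barrier of the step `N#Cc1ccc([N:9]=[N+:4]=[N-:6])cc1.C[C:1]1=[C:2](C)C(=O)OC1=O>>C[C@:1]12C(=O)OC(=O)[C@@:2]1(C)[N:6]=[N:4][N:9]2c1ccc(C#N)cc1`, and how does its value depend on the kind of energy and on the level of theory?

In the azide `N#Cc1ccc([N:9]=[N+:4]=[N-:6])cc1`, N9 bears a benzene ring with a cyano group in the para position, N4 is the central nitrogen and N6 the terminal one. In the alkene `C[C:1]1=[C:2](C)C(=O)OC1=O`, C1 and C2 are the two ends of the double bond, and each carries a methyl group and a carbonyl carbon. The two carbonyl groups belong to a five-membered anhydride ring. Two bonds must form: N9-C1 and N6-C2. C1-C2 drops to a single bond, and N9-N4 drops to a single bond.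

As drawn, from left to right, this step is a 1,3-dipolar cycloaddition of an azide to an alkene.

The forecaster reasoned that both carbonyl groups make the alkene electron-poor and that the cyano group makes the azide electron-poor as well. The forecaster judged the electronic match of the partners to be weak. Two nitrogens would have to approach a double bond with a methyl group on each carbon. Bending the azide and pyramidalizing both alkene carbons should also cost energy. The forecaster concluded that all this would push the barrier upward. For the reaction energy, the forecaster reasoned that exchanging one carbon-carbon pi bond and one nitrogen-nitrogen pi bond for two carbon-nitrogen sigma bonds would release energy. The weak nitrogen-nitrogen double bond of the product and the lost conjugation of the azide with the ring should limit that gain. The fused bicyclic product with its two adjacent quaternary carbons should eat further into it. The forecaster expected a net release of energy all the same.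

What follows is electronic energy at ωB97M-V/def2-TZVP on geometries from B3LYP-D3(BJ)/def2-SVP in the gas phase, with each barrier counted from the separated molecules, wherever nothing else is named. The calculation places the saddle point at a 20.7 kcal/mol barrier above the separated molecules, in electronic energy at ωB97M-V/def2-TZVP//B3LYP-D3(BJ)/def2-SVP in the gas phase. For the barrier, the blind forecast of 27.0 kcal/mol for the barrier in electronic energy above the separated molecules at ωB97M-V/def2-TZVP//B3LYP-D3(BJ)/def2-SVP in the gas phase proved 6.3 kcal/mol too high.

With zero-point energy included, the saddle point stands at a 21.6 kcal/mol barrier above the separated molecules, in electronic energy with zero-point energy at ωB97M-V/def2-TZVP//B3LYP-D3(BJ)/def2-SVP in the gas phase. As enthalpy, the climb comes to a 21.0 kcal/mol barrier above the separated molecules, in enthalpy at ωB97M-V/def2-TZVP//B3LYP-D3(BJ)/def2-SVP in the gas phase. The quantity that enters the rate constant is the gap between the transition state and the starting molecules at a given temperature and standard state. The harmonic treatment gives a 35.0 kcal/mol barrier above the separated molecules, in free energy (harmonic, 1 atm) at ωB97M-V/def2-TZVP//B3LYP-D3(BJ)/def2-SVP in the gas phase. Changing the standard state gives a 33.1 kcal/mol barrier above the separated molecules, in free energy (harmonic, 1 M) at ωB97M-V/def2-TZVP//B3LYP-D3(BJ)/def2-SVP in the gas phase. Treating the low modes separately gives a 36.0 kcal/mol barrier above the separated molecules, in free energy (low modes after Grimme, 1 atm) at ωB97M-V/def2-TZVP//B3LYP-D3(BJ)/def2-SVP in the gas phase. That treatment at the other standard state gives a 34.1 kcal/mol barrier above the separated molecules, in free energy (low modes after Grimme, 1 M) at ωB97M-V/def2-TZVP//B3LYP-D3(BJ)/def2-SVP in the gas phase.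

Now the level of theory. On the geometries optimised at B3LYP-D3(BJ)/def2-SVP, the saddle point's and those of the minima on both sides, the barrier in electronic energy above the separated molecules in the gas phase comes to 14.8 kcal/mol at B3LYP-D3(BJ)/def2-SVP, 19.6 kcal/mol at M06-2X/6-311+G(d,p), 18.5 kcal/mol at M06-2X/6-31G(d) and 20.7 kcal/mol at ωB97M-V/def2-TZVP. Measured against the level of the geometries, going from B3LYP-D3(BJ)/def2-SVP to M06-2X/6-311+G(d,p)//B3LYP-D3(BJ)/def2-SVP, in electronic energy in the gas phase, raises the barrier, counted from the separated molecules, by 4.8 kcal/mol. In the same comparison, going from B3LYP-D3(BJ)/def2-SVP to M06-2X/6-31G(d)//B3LYP-D3(BJ)/def2-SVP, in electronic energy in the gas phase, raises the barrier, counted from the separated molecules, by 3.7 kcal/mol.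

Where does the step lead? The path closes with a -13.4 kcal/mol reaction energy between the minima at the two ends of the path, in electronic energy at ωB97M-V/def2-TZVP//B3LYP-D3(BJ)/def2-SVP in the gas phase. The same path has a -8.0 kcal/mol reaction energy between the minima at the two ends of the path, in electronic energy at B3LYP-D3(BJ)/def2-SVP in the gas phase. The step carries a -20.0 kcal/mol reaction energy between the separate, relaxed molecules of the two sides, in electronic energy at ωB97M-V/def2-TZVP//B3LYP-D3(BJ)/def2-SVP in the gas phase. The blind forecast of -15.0 kcal/mol for the reaction energy in electronic energy between the separate, relaxed molecules of the two sides at ωB97M-V/def2-TZVP//B3LYP-D3(BJ)/def2-SVP in the gas phase proved 5.0 kcal/mol too high.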